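`Br[C:7]([CH:8]=[CH2:6])=[CH2:3].O=C(C(F)(F)F)[CH:5]=[CH2:1]`

Each of the five reactions starts from a substituted butadiene and the same vinyl ketone, `[CH2:1]=[CH:5]C(=O)C(F)(F)F`. In that partner, C5 carries the carbonyl carbon, which in turn bears a trifluoromethyl group, while C1 is a bare methylene end. In the diene, C3 and C6 are bare methylene ends as well, C8 bears one hydrogen, and C7 bears the group that varies. Written with labels, the bromo diene is `Br[C:7]([CH:8]=[CH2:6])=[CH2:3]`, and the whole step for that member is `Br[C:7]([CH:8]=[CH2:6])=[CH2:3].O=C(C(F)(F)F)[CH:5]=[CH2:1]>>O=C(C(F)(F)F)[C@@H:5]1[CH2:6][CH:8]=[C:7](Br)[CH2:3][CH2:1]1`.

Two bonds form in every member: C6-C5 and C3-C1. The reacting atoms make up a ring of six atoms at the transition state. Along the way C8-C7 rises to a double bond, while C6-C8, C7-C3 and C5-C1 each drop to a single bond. The drawn product of the bromo member, `O=C([C@@H:5]1[CH2:6][CH:8]=[C:7](Br)[CH2:3][CH2:1]1)C(F)(F)F`, is a six-membered ring in which two ring atoms lie between C7 and C5 on either side.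

What differs stands on C7 alone. The diene is `[CH2:6]=[CH:8][C:7](=[CH2:3])Br` in the bromo member, `[CH2:6]=[CH:8][C:7](=[CH2:3])C#N` in the cyano member, `[CH2:6]=[CH:8][C:7](=[CH2:3])C` in the methyl member, `[CH2:6]=[CH:8][C:7](=[CH2:3])Cl` in the chloro member and `[CH2:6]=[CH:8][C:7](=[CH2:3])F` in the fluoro member. C7 is bonded directly to C3, one of the two termini that take up a new bond, and it is separated from the other terminus, C6, by C8. Three of the groups attach through a halogen atom: bromo, chloro and fluoro. The other two attach through carbon, the methyl group by a saturated carbon and the cyano group by a carbon triply bonded to nitrogen. Every other atom of the reacting ring carries the same hydrogens in all five members.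

A barrier order should follow from what the group on C7 does to the diene. The forecaster reasoned that the partner would be strongly electron-poor and that the barrier would depend mainly on the donating power of the diene. It expected that the methyl group would act as a plain donor and give the lowest barrier. The forecaster thought that bromine would be the most polarizable halogen and the weakest inductive withdrawer of the three. Its net effect should be nearly neutral to mildly activating, and bromo should sit just above methyl. Chlorine should withdraw somewhat more strongly and should come next. The forecaster argued that fluorine would withdraw most strongly and that its lone pairs would only partly offset this. The fluoro member should therefore lie above the chloro member. The cyano group should act as a genuine acceptor conjugated with the diene. The forecaster judged that this would pair two electron-poor partners and give the highest barrier of the set.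

The question now is how high the five barriers come out. Energies are given in electronic energy at ωB97M-V/def2-TZVP//B3LYP-D3(BJ)/def2-SVP in the gas phase, unless something else is named, and a barrier is counted from the separated molecules. The blind forecast that the barriers would rise in the order the methyl member, the bromo member, the chloro member, the fluoro member and the cyano member holds as far as the calculation tells them apart: in rising order of the barrier in electronic energy above the separated molecules at ωB97M-V/def2-TZVP//B3LYP-D3(BJ)/def2-SVP in the gas phase: the methyl member, 11.1 kcal/mol; the bromo member, 12.7 kcal/mol, and the chloro member, 12.7 kcal/mol, and the fluoro member, 13.2 kcal/mol, and the cyano member, 13.3 kcal/mol, about the same. The spread of the series comes to a range of 2.2 kcal/mol between the lowest and the highest value of the barrier in electronic energy above the separated molecules at ωB97M-V/def2-TZVP//B3LYP-D3(BJ)/def2-SVP in the gas phase in the series. A second figure for the same five structures is a range of 2.3 kcal/mol between the lowest and the highest value of the barrier in electronic energy above the separated molecules at B3LYP-D3(BJ)/def2-SVP in the gas phase in the series.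

The first quantity to set beside these barriers is the energy of the whole change from the separate molecules to the ring. Ring closure in the calculation comes with a reaction energy of -48.1 kcal/mol in electronic energy between the separate, relaxed molecules of the two sides at ωB97M-V/def2-TZVP//B3LYP-D3(BJ)/def2-SVP in the gas phase for the bromo member. The next diene gives a reaction energy of -48.2 kcal/mol in electronic energy between the separate, relaxed molecules of the two sides at ωB97M-V/def2-TZVP//B3LYP-D3(BJ)/def2-SVP in the gas phase for the cyano member. In turn there is a reaction energy of -47.3 kcal/mol in electronic energy between the separate, relaxed molecules of the two sides at ωB97M-V/def2-TZVP//B3LYP-D3(BJ)/def2-SVP in the gas phase for the methyl member. After that comes a reaction energy of -48.0 kcal/mol in electronic energy between the separate, relaxed molecules of the two sides at ωB97M-V/def2-TZVP//B3LYP-D3(BJ)/def2-SVP in the gas phase for the chloro member. The remaining diene gives a reaction energy of -47.0 kcal/mol in electronic energy between the separate, relaxed molecules of the two sides at ωB97M-V/def2-TZVP//B3LYP-D3(BJ)/def2-SVP in the gas phase for the fluoro member.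

A second question concerns the two new bonds at the saddle point. The bond orders are of Wiberg's kind, in the IAO basis and the charges are IAO charges, at B3LYP-D3(BJ)/def2-SVP. The transition state is early in all five members. Each member has its own pair of distances. C6-C5 at the transition state of the bromo member, 2.69 Å, is longer than C3-C1, 2.05 Å, and C3-C1 at the transition state of the cyano member, 2.04 Å, is shorter than C6-C5, 2.70 Å. At the transition state of the methyl member, C3-C1 is further along than C6-C5, with 2.73 Å for C6-C5 and 2.05 Å for C3-C1 at the transition state of the methyl member. C6-C5 at the transition state of the chloro member, 2.70 Å, is longer than C3-C1, 2.05 Å, and C3-C1 at the transition state of the fluoro member, 2.04 Å, is shorter than C6-C5, 2.73 Å.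

The final quantity is the charge at C3, the terminus bonded to C7. The computed structures show C3 with a charge of -0.25 e at the transition state of the bromo member, C3 with a charge of -0.23 e at the transition state of the cyano member and C3 with a charge of -0.25 e at the transition state of the methyl member. Beside them stand C3 with a charge of -0.26 e at the transition state of the chloro member and C3 with a charge of -0.29 e at the transition state of the fluoro member. C5, the ring carbon that bears the ketone side chain, is the atom across the ring from C7. There the calculation has C5 with a charge of -0.21 e at the transition state of the bromo member, C5 with a charge of -0.19 e at the transition state of the cyano member and C5 with a charge of -0.22 e at the transition state of the methyl member. Its remaining values are C5 with a charge of -0.22 e at the transition state of the chloro member and C5 with a charge of -0.23 e at the transition state of the fluoro member.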